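The task is to follow the rearrangement `[H]/[N:4]=[C:8]1\[CH:2]=[CH:3]O[C:6]1=C>>C=[C:6]1O[CH:3]1[CH:2]=[C:8]=[NH:4]` along its path, to say how high its barrier stands and to say at what point of the path the transition state lies.

The answer starts with the drawn structures. The reactant `[H]/[N:4]=[C:8]1\[CH:2]=[CH:3]O[C:6]1=C` is a five-membered ring holding one oxygen atom. C8 carries the imine nitrogen N4, which bears one hydrogen, and C8 is bonded to C2 and to C6. C6 carries the exocyclic methylene group and is bonded to the ring oxygen. C3 is bonded to the same oxygen and is doubly bonded to C2. The enol ether double bond therefore lies between C2 and C3, and C6 stands between the oxygen and C8. The product `C=[C:6]1O[CH:3]1[CH:2]=[C:8]=[NH:4]` holds a three-membered ring of one oxygen and two carbons. In it C6 keeps the methylene group and the oxygen, and C3 carries the open chain of C2, C8 and N4. C8 stands doubly bonded to both C2 and N4, which makes a ketenimine end.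

Setting the two drawings side by side fixes the bonds. C6-C3 forms and C6-C8 breaks. C8-C2 rises to a double bond, and C3-C2 drops to a single bond. C6 has thus moved from one end of the three-atom stretch C8, C2, C3 to the other end.

The forecaster thought that a carbon-carbon single bond in the larger ring would be traded for a bond in a small ring with an exocyclic double bond, and it expected the product to lie above the reactant. The forecaster concluded that the transition state should resemble the product and lie late on the path. The forecaster reasoned that C6-C8 must loosen first, since C6 could reach C3 only once it had swung away from C8. The new bond C6-C3 should then lag and close near the end of the event. The forecaster pictured this as one continuous event with no intermediate plateau on the way. The forecaster argued that the barrier should pay for a carbon-carbon bond being lost at the transition state and for the small ring being built.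

Now to the calculation. For the path, energies are given in electronic energy at B3LYP-D3(BJ)/def2-SVP in the gas phase, unless something else is named, and a barrier is counted from the minimum at the reactant end of the path. Throughout, by bond order is meant the Wiberg bond order in the IAO basis. The contacts to watch are those of C6 with its old partner C8 and its new partner C3.

At 4% of the stretch of the path in which the bonds change the electronic energy at B3LYP-D3(BJ)/def2-SVP in the gas phase is 41.4 kcal/mol above the minimum at the reactant end of the path, with C6-C3 at 2.00 Å (bond order 0.04), C6-C8 at 1.61 Å (0.92).

Where along the stretch does the energy reach its maximum? The transition state lies at 58% of the stretch of the path in which the bonds change. The blind forecast that the transition state would be late does not hold: judged by how far the bond changes have come, the transition state is central.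

How high is that maximum? The saddle point carries a barrier in electronic energy above the minimum at the reactant end of the path at B3LYP-D3(BJ)/def2-SVP in the gas phase that comes to 97.5 kcal/mol. Beside it stands a barrier in electronic energy above the minimum at the reactant end of the path at ωB97M-V/def2-TZVP//B3LYP-D3(BJ)/def2-SVP in the gas phase that comes to 96.4 kcal/mol. On the height of the barrier, the blind forecast of 58.0 kcal/mol for the barrier in electronic energy above the minimum at the reactant end of the path at B3LYP-D3(BJ)/def2-SVP in the gas phase was 39.5 kcal/mol too low.

Do the two carbon-carbon bonds change in sequence or in step? C6-C3 is half changed at 50% of the stretch of the path in which the bonds change. C6-C8 is half changed at 53% of that stretch. Regarding their sequence, the blind forecast that C6-C8 would change before C6-C3 along the path stays open: the calculation does not settle it.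

Is there a plateau or an intermediate between the two ends? The forecast that the path would run in one stage holds: the path has a single stage.

Past the transition state, the same two contacts are worth reading once more.

At 76% of the stretch of the path in which the bonds change the electronic energy at B3LYP-D3(BJ)/def2-SVP in the gas phase is 89.6 kcal/mol above the minimum at the reactant end of the path, with C6-C3 at 1.56 Å (bond order 0.83), C6-C8 at 2.09 Å (0.20). At 76% of that stretch the path is not yet at its end: the energy there lies 43.2 kcal/mol above the minimum at the product end of the path. The calculation finds a 46.4 kcal/mol reaction energy in electronic energy between the minima at the two ends of the path at B3LYP-D3(BJ)/def2-SVP in the gas phase.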